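The problem as it is set: take the step `O[C:4]1=[CH:5][C@@H:6]2O[N:7]12>>O[c:4]1[n:7]o[cH:6][cH:5]1`. How high is the barrier above the reactant, and where does the transition state sit between the two sides? The convention for the answer comes next. The RGD1 data set reports no path followed from this saddle point at a DFT level; it assigned the saddle point to this reaction with a trained classifier. The saddle point and the energies are the set's: electronic energies at B3LYP-D3/TZVP in the gas phase, each side as the set optimised it. Ours, at B3LYP-D3(BJ)/def2-SVP on the set's geometries, are the bond orders (Wiberg, IAO basis) and the IAO charges. The direction told here is the opposite of the one that the set lists, and the barrier at the set's level is counted from the set's own energies of the saddle point and of the side told here as the reactant.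

I read the structures before anything else. The reactant `O[C:4]1=[CH:5][C@@H:6]2O[N:7]12` has a four-membered ring of C4, C5, C6 and N7. A three-membered ring of C6, N7 and the ring oxygen shares the C6-N7 edge with it. The product `O[c:4]1[cH:5][cH:6]o[n:7]1` is a single five-membered ring. So the shared bond has to go: C6-N7 breaks. I commit to that as the one bond that matters.

Now the size of the climb, without a machine. The forecaster reasoned that the shared bond carries the burden of both small rings. It reasoned that the product should gain from a planar ring with a closed set of pi electrons. The forecaster concluded that the drive would keep the climb low but that reorganising the orbitals in a small ring would cost something. For the bond itself, the forecaster pictured an ordinary single bond between carbon and nitrogen and expected a stretch on top of it.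

Next I ask what the saddle point looks like at the breaking bond. The optimised structure has C6-N7 measuring 1.88 Å at the transition state, with a C6-N7 bond order of 0.42. On this distance, the forecast of 1.95 Å for C6-N7 came out 0.07 Å too long, which counts as a hit. How far has the bond come? In terms of bond order, C6-N7 has made 67% of its change in bond order. That answers the question of position: the transition state is late.

Now the energies. The calculation finds a barrier above the reactant that comes to 20.4 kcal/mol. The blind forecast of 15.0 kcal/mol for the barrier came out 5.4 kcal/mol too low. The balance between the two sides is a reaction energy of -68.2 kcal/mol. The way back to the bicycle faces an 88.6 kcal/mol reverse barrier above the product.

The answer: a barrier of 20.4 kcal/mol above the reactant at B3LYP-D3/TZVP; a late transition state.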